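`CO[C:5](=O)[C@:3]1(C)[CH:9]=[CH:7][C:8](OC(C)C)=[CH:1]1>>CO[C:5](=O)[C@H:9]1[C:3](C)=[CH:1][C:8](OC(C)C)=[CH:7]1`

`CO[C:5](=O)[C@@:3]1(C)[CH:9]=[CH:7][C:8](c2cc(F)cc(F)c2)=[CH:1]1>>CO[C:5](=O)[C@@H:9]1[C:3](C)=[CH:1][C:8](c2cc(F)cc(F)c2)=[CH:7]1`

Each of the two reactions drawn here, read from left to right, is a [1,5]-sigmatropic shift of an acyl group around a cyclopentadiene ring.

The single change between the two structures is the group on C8. The isopropoxy member has an isopropoxy group there, joined to the ring through its oxygen; the 3,5-difluorophenyl member has a phenyl ring there, joined through a ring carbon and carrying two fluorines. The rest of these notes goes for both members. Each reactant is a cyclopentadiene, a ring of five carbons. Going round the ring, the atoms run C3, C9, C7, C8, C1, with double bonds C9-C7 and C8-C1. C3 is the saturated ring carbon: it carries a methyl group and a methyl ester group, attached through the carbonyl carbon C5. In the shift, C5-C9 forms and C5-C3 breaks, so the ester group ends up on the neighbouring ring atom. Around the ring, C9-C7 and C8-C1 drop to single bonds, while C3-C1 and C7-C8 rise to double bonds. Now the position of the changed group: C8 neither gains nor loses a bond to C5. Its ring neighbours are C7 and C1, and these are the atoms next to C9 and C3, so the group sits two bonds from C9 and two bonds from C3. Each product is again a cyclopentadiene, an isomer of its reactant. C9 is now the saturated ring carbon, bearing its hydrogen and the ester group; C3 keeps the methyl group and C8 keeps the changed group.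

Two barriers that lie 1.0 kcal/mol or less apart count as too close to call; the energies at both levels rest on the geometries optimised at B3LYP-D3(BJ)/def2-SVP; for either member a barrier is the height above the reactant at its lowest located minimum; the numbers compared are electronic energies in the gas phase.

For the isopropoxy member the barrier at B3LYP-D3(BJ)/def2-SVP is 29.0 kcal/mol, for the 3,5-difluorophenyl member it is 28.2 kcal/mol; at 0.8 kcal/mol apart the two are too close to call.

The isopropoxy member comes to a barrier of 30.2 kcal/mol at B3LYP-D3(BJ)/def2-TZVP, the 3,5-difluorophenyl member to one of 28.9 kcal/mol, a gap of 1.3 kcal/mol with the 3,5-difluorophenyl member as the lower.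

From B3LYP-D3(BJ)/def2-SVP to B3LYP-D3(BJ)/def2-TZVP the isopropoxy member's barrier moves by +1.2 kcal/mol and the 3,5-difluorophenyl member's by +0.7 kcal/mol; the gap between the two, counted as the 3,5-difluorophenyl member's barrier less the isopropoxy member's, changes from -0.8 kcal/mol to -1.3 kcal/mol, by 0.5 kcal/mol.

For the 155 pairs counted in this class, which 129 reactions make up, a single barrier moves by a median of 0.4 kcal/mol, the gap of a pair by a median of 0.2 kcal/mol, signs left aside; eight of ten gaps keep within 0.5 kcal/mol; 65 of the pairs have a gap that is called at B3LYP-D3(BJ)/def2-SVP: at B3LYP-D3(BJ)/def2-TZVP the order is kept in 61 of these, turned round in none and too close to call in 4; the count holds this pair too.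

Where a further pair of the class comes in, the gap at B3LYP-D3(BJ)/def2-TZVP is estimated as the gap at B3LYP-D3(BJ)/def2-SVP, plus or minus 0.5 kcal/mol in eight cases of ten; a barrier by itself moves by 0.4 kcal/mol in the median, at least twice as far as a gap (0.2 kcal/mol); these numbers leave aside how near either level comes to the truth.

With 0.5 kcal/mol, the move of this pair's gap lies within the 0.5 kcal/mol that eight of ten keep; and an order that cannot be called at B3LYP-D3(BJ)/def2-SVP is called at B3LYP-D3(BJ)/def2-TZVP: the lower barrier is the 3,5-difluorophenyl member's.

How often such an estimate holds was counted on some computed cases of the class; for further cases it may hold less often.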